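`O=[C:2]1[CH2:6][C@@H:5](c2cccc(Cl)c2)[O:4]1>>O=[C:2]=[O:4].Clc1cccc([CH:5]=[CH2:6])c1`

`CCC[C@H:5]1[CH2:6][C:2](=O)[O:4]1>>CCC[CH:5]=[CH2:6].O=[C:2]=[O:4]`

Read from left to right, both reactions drawn here are of one class: each is a loss of carbon dioxide from a beta-lactone ([2+2] cycloreversion to an alkene).

The 3-chlorophenyl member and the propyl member share one core, a four-membered ring of three carbons and one oxygen. Around that ring stand C2, the carbonyl carbon; O4, the ring oxygen; C5, which bears one hydrogen and the varied group; and C6, a methylene carbon bonded to both C5 and C2. The carbonyl oxygen on C2 carries no label and stays on that carbon. In both reactions the C6-C2 bond breaks and the C5-O4 bond breaks, which divides the ring into two fragments. As drawn, the C6-C5 bond rises to a double bond and the O4-C2 bond rises to a double bond. C2, with its two oxygens, departs as carbon dioxide, the product common to both reactions. C5 and C6 remain as the carbons of the alkene. The one group that is changed sits directly on C5, an atom of a breaking bond: a benzene ring with a chlorine in the 3-chlorophenyl member, an unbranched chain of three carbons in the propyl member. That group stays on C5 in the alkene, which makes each alkene a monosubstituted one.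

All barriers here come from one level, B3LYP-D3(BJ)/def2-SVP, in the gas phase; two barriers that lie 1.0 kcal/mol or less apart count as too close to call; either member's barrier starts from the reactant at its lowest located minimum; no structure is optimised anew for the other kind of energy: geometries and harmonic frequencies are those of B3LYP-D3(BJ)/def2-SVP; to get the zero-point-corrected energy, the harmonic vibrations' zero-point energy is added to the electronic energy.

In electronic energy, the 3-chlorophenyl member has a barrier of 33.1 kcal/mol and the propyl member one of 36.0 kcal/mol; between the two lies a gap of 2.9 kcal/mol, the 3-chlorophenyl member being the lower.

For the 3-chlorophenyl member the barrier in the zero-point-corrected energy is 30.6 kcal/mol, for the propyl member it is 33.2 kcal/mol: the 3-chlorophenyl member has the lower barrier, by 2.6 kcal/mol.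

Going from electronic energy to the zero-point-corrected energy, the barrier of the 3-chlorophenyl member moves by -2.5 kcal/mol, that of the propyl member by -2.8 kcal/mol; the gap, the propyl member's barrier less the 3-chlorophenyl member's, goes from +2.9 kcal/mol to +2.6 kcal/mol: a move of 0.3 kcal/mol.

Among 196 counted pairs that 106 reactions of the class form, the median size of a barrier's move is 2.5 kcal/mol, that of a gap's move 0.2 kcal/mol; 0.3 kcal/mol or less is the move of eight gaps in ten; where the gap is called in electronic energy, in 151 pairs, the order holds in the zero-point-corrected energy in 145, turns in none and is too close to call in 6; this pair is one of those counted.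

Where a further pair of the class comes in, the gap in the zero-point-corrected energy is estimated as the gap in electronic energy, plus or minus 0.3 kcal/mol in eight cases of ten; against a gap's 0.2 kcal/mol, a barrier's own median move is 2.5 kcal/mol: twice as much or more; none of these numbers says how accurate the harmonic treatment is.

With 0.3 kcal/mol, the move of this pair's gap lies within the allowance of 0.3 kcal/mol; and the order stands: the lower barrier is the 3-chlorophenyl member's in electronic energy and in the zero-point-corrected energy.

How often such an estimate holds was counted on some computed cases of the class; for further cases it may hold less often.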